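On seeing the two structures, the forecaster thought of a cycloaddition in which a three-atom unit would add across an alkene without any intermediate. The drawn structures fix the frame: partner A is `[N-:6]=[N+:5]=[CH:8]c1ccc(Cl)cc1`, which bears N5, N6 and C8, and partner B is `[CH2:2]=[CH:4]SC`, which bears C2 and C4. In partner A the atoms C8, N5 and N6 stand in a row, and C8 carries the chlorophenyl ring. In partner B the methylthio group stands on C4, and C2 is an unsubstituted methylene end. The new bonds are C8-C2 and N6-C4, and the product `CS[C@@H]1C[C@@H](c2ccc(Cl)cc2)N=N1` holds a ring of five atoms.

The forecaster reasoned that C8 should carry the largest coefficient of the filled frontier orbital of its molecule and should be its nucleophilic end. It reasoned that C2 would be the more accessible carbon of the alkene, and that the methylthio group would push the largest frontier coefficient onto that same atom. From this the forecaster concluded that the contact at C2 should be the tighter of the two at the saddle point. Sulfur was thought to stabilise charge developing at C4, so the forecaster expected the contact to nitrogen to be clearly the longer one. For the barrier, the forecaster argued that neither frontier pairing would be strongly favoured with such an alkene, so it expected a middling height once the cost of organising two molecules was counted from their complex. The chlorophenyl group was thought to stabilise its molecule somewhat, which should make it a little less reactive. The forecaster judged that both contacts would be long against the final bonds and that the reaction would be strongly exothermic, so it expected the saddle point to lie on the reactant side.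

The geometry comes up for inspection at the outset. At the optimised saddle point the reacting atoms form a ring of five atoms, with a single imaginary frequency of 460i cm-1. The carbon-carbon contact there shows a C8-C2 distance of 2.18 Å at the transition state, against a C8-C2 distance of 1.54 Å at the product end of the path. The blind forecast of 2.25 Å for C8-C2 at the transition state came out 0.07 Å too long, which counts as a hit. For the carbon-nitrogen contact the calculation finds an N6-C4 distance of 2.31 Å, against an N6-C4 distance of 1.49 Å at the product end of the path. On this second distance, the blind forecast of 2.55 Å for N6-C4 at the transition state came out 0.24 Å too long.

How far has the bonding come at this point? A convention is needed here: by bond order is meant the Wiberg bond order in the IAO basis, by charge the IAO charge, at B3LYP-D3(BJ)/def2-SVP. C8-C2 has covered 39% of the way to its product bond order at the transition state, and N6-C4 has covered 30% of the way to its product bond order. On average the two forming bonds stand at 34% of their change in bond order. Along the path the bonds change in one stage. As to where the saddle point stands along the path, the blind forecast that the transition state would be early holds: this is an early transition state.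

The orbital energies speak to the two frontier pairings: the gap from the HOMO of partner B to the LUMO of partner A at B3LYP-D3(BJ)/def2-SVP, 4.0 eV, is smaller than the gap from the HOMO of partner A to the LUMO of partner B at B3LYP-D3(BJ)/def2-SVP, 5.8 eV. In terms of charge moved between the molecules, partner A has given up 0.04 e of charge at the transition state.

The energies remain, and their convention is stated once: unless something else is named, an energy here is a free energy (low modes after Grimme, 1 atm) at ωB97X-D/def2-TZVP on geometries from B3LYP-D3(BJ)/def2-SVP in the gas phase, and a barrier is counted from the complex of the two partners. Splitting the electronic barrier into its parts, the 21.0 kcal/mol of electronic energy to distort partner A, the 6.6 kcal/mol of electronic energy to distort partner B and the electronic interaction energy of -15.8 kcal/mol between them add up to the barrier of 11.8 kcal/mol in electronic energy above the separated molecules at B3LYP-D3(BJ)/def2-SVP in the gas phase. The ring closure comes with a -22.5 kcal/mol reaction energy in free energy (low modes after Grimme, 1 atm) between the minima at the two ends of the path at ωB97X-D/def2-TZVP//B3LYP-D3(BJ)/def2-SVP in the gas phase. The climb to the saddle point is a 24.7 kcal/mol barrier in free energy (low modes after Grimme, 1 atm) above the complex of the two partners at ωB97X-D/def2-TZVP//B3LYP-D3(BJ)/def2-SVP in the gas phase. The blind forecast of 19.0 kcal/mol for the barrier in free energy (low modes after Grimme, 1 atm) above the complex of the two partners at ωB97X-D/def2-TZVP//B3LYP-D3(BJ)/def2-SVP in the gas phase came out 5.7 kcal/mol too low.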